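What could the forecaster see? It had the drawn structures and the bonds that change, and it had no energy and no length from the calculation. We put the step on the board as drawn: `c12C[C@@](CC)(Oc1ccc(c2)OCCCOc1ccc(C(C)(C)C)cc1Cl)[C@]([O-:9])([NH+:3]1CCCC1)OC.[c:1]1([nH:6]cccc1)=[O:4]>>c1c(ccc2c1C[C@@]([C@@]([N:3]1CCCC1)([OH:9])OC)(CC)O2)OCCCOc1c(Cl)cc(C(C)(C)C)cc1.c1[c:1]([n:6]ccc1)[OH:4]`.

In kind, the step is a proton relay via 2-pyridone that turns a zwitterionic tetrahedral adduct into the neutral form.

Let us read the drawing slowly. In the substrate, N3 carries H3 and a positive formal charge, O9 carries a negative formal charge, and both atoms are bonded to the same carbon. In the pyridone, H6 is bonded to the ring nitrogen N6, and O4 is the carbonyl oxygen on C1. Between the two sides, O9-H6 and H3-O4 form, while N3-H3 and N6-H6 break.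

Now we follow the forecaster's thinking. The forecaster pictured N6 giving H6 to O9 and O4 taking H3 from N3 in one event. The forecaster argued that the bare alkoxide at O9 should be a very strong base and should stretch N6-H6 in the reactant. It reasoned that O4 would be only a modest base toward H3 until the ring had lost H6. The forecaster expected N6-H6 to be well stretched at the saddle point and N3-H3 to be only moderately extended. For the energy, the forecaster reasoned that the barrier would reflect the cost of compressing the cyclic arrangement and shifting charge. It thought that moving a proton between electronegative atoms would bring no intrinsic difficulty.

Now the energies: barriers start from the minimum at the start of the path, as gas-phase electronic energy, unless noted; at the reactant end the molecules form one complex.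

The origin of energies and geometries is OrbMol v2, which is a neural network potential.

For the step as a whole, we have a reaction energy that comes to -0.7 kcal/mol between the two end minima, with the products together as one complex. For the height of the saddle point, we get a 4.9 kcal/mol barrier. The blind forecast of 2.5 kcal/mol for the barrier came out 2.4 kcal/mol too low. One starting conformer stands behind the barrier.

Let us turn to the geometry and take the two bonds that form. We have O9-H6 at 0.99 Å at the path's product end and H3-O4 at 1.00 Å at the product end. O9-H6 at the transition state, 1.13 Å, is shorter than H3-O4, 1.47 Å.

To see how far each bond has changed, we need one more scale. GFN2-xTB provided the bond orders, of Wiberg's kind. For the bonds that form, we read a bond order of 0.55 for O9-H6 at the transition state and a bond order of 0.20 for H3-O4. The two bonds that break show a bond order of 0.67 for N3-H3 and a bond order of 0.32 for N6-H6. Beside them on the board we write a bond order of 1.39 for O4-C1.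

Now N3-H3 in detail. We have N3-H3 at 1.04 Å at the path's reactant end and N3-H3 at 1.11 Å at the saddle point. The forecast of 1.15 Å for N3-H3 lay 0.04 Å too long.

That leaves N6-H6, with N6-H6 at 1.05 Å at the path's reactant end and N6-H6 at 1.39 Å in the transition structure. The guess of 1.35 Å for N6-H6 proved 0.04 Å too short. The potential imitates ωB97M-V/def2-TZVPD. The energy of the saddle point was lowered by three tenths of a kcal/mol, a correction fitted to DFT on related steps.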